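Seeing the amide `C[NH:8][C:5](=[O:9])[CH2:4][C:2]#N` and the two products `[CH2:4]=[C:5]=[O:9]` and `C[NH:8][C:2]#N`, the forecaster thought of a four-centre fragmentation. What do the drawn structures themselves say? N8 is bonded to C5 in the reactant and to C2 in the product. The methylene carbon C4 is bonded to C2 in the reactant, and in the products the two sit in different molecules. So N8-C2 forms, C4-C2 breaks and N8-C5 breaks, and the atoms N8, C5, C4 and C2 make up a ring of four at the saddle point.

What would have to be known to name a barrier from this alone? The forecaster reasoned that a four-centre reorganisation is geometrically and orbitally unfavourable, so that the barrier should be high. It reasoned that the groups would help only in part. The nitrile carbon was thought to be open to attack by the lone pair on nitrogen, and the forecaster judged that the methyl group on nitrogen would support that attack. The forecaster argued that the stabilisation of the amide would have to be given up at C5, and it expected this cost to add to the barrier. The forecaster assumed that the ketene and the cyanamide would be less stable than the amide, so it expected a late transition state. From a late transition state it inferred that the new bond from nitrogen to the nitrile carbon should be fairly advanced, and that the bond from nitrogen to the carbonyl carbon should be substantially stretched.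

Which distances does the ring of four have at the saddle point? The optimised geometry shows 1.49 Å for N8-C2 and 1.93 Å for C4-C2 and 1.70 Å for N8-C5 at the transition state.

A length alone does not say what share of its change a bond has made, and for that a measure of bonding is needed. On the measure used: the bond orders are of Wiberg's kind, in the IAO basis and the charges are IAO charges, at B3LYP-D3(BJ)/def2-SVP on the data set's geometries. The calculation gives an N8-C2 bond order of 0.85 at the transition state, beside a C4-C2 bond order of 0.46 and an N8-C5 bond order of 0.63. On the two breaking bonds: the bond order of C4-C2 at the transition state, 0.46, is smaller than that of N8-C5, 0.63. How far has each of the three come? On the forming bond: N8-C2 has made 70% of its change in bond order at the transition state. On the two breaking bonds: C4-C2 has made 56% of its change in bond order, and N8-C5 has made 50% of its change in bond order. Over all three: on average the three forming and breaking bonds stand at 59% of their change in bond order. The calculation also gives a synchronicity of 0.91 at the transition state.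

What of the ketene that is being made? The calculation gives a C4-C5 bond order of 1.25 at the transition state and a C5-O9 bond order of 1.90. Where does the charge sit in the ring? The calculation puts -0.45 e on C4 and 0.43 e on C5, with -0.20 e on N8 and 0.13 e on C2.

Now the energies, and here a sceptic asks what kind they are and whose. On the convention: the level is B3LYP-D3/TZVP in the gas phase and the energies are given in electronic energy, unless something else is named; a barrier is counted from the reactant as the data set optimised it on its own. The energies are the RGD1 data set's own, at B3LYP-D3/TZVP; the set assigned the saddle point to this reaction with a trained classifier and reports no path followed from it at a DFT level; bond orders and charges are ours, at B3LYP-D3(BJ)/def2-SVP on the data set's geometries. How high is the saddle point? The calculation gives a barrier in electronic energy at B3LYP-D3/TZVP in the gas phase (above the reactant as the data set optimised it on its own) that comes to 86.8 kcal/mol. Where do the two products stand? The calculation gives a reaction energy in electronic energy at B3LYP-D3/TZVP in the gas phase (between the molecules of the two sides, each as the data set optimised it on its own) that comes to 43.5 kcal/mol. What does the way back cost? For the reverse reaction the calculation gives a 43.3 kcal/mol reverse barrier in electronic energy at B3LYP-D3/TZVP in the gas phase (above the separate products, each as the data set optimised it on its own).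

That leaves the four items, one at a time. On the barrier: the blind forecast of 58.0 kcal/mol for the barrier in electronic energy at B3LYP-D3/TZVP in the gas phase (above the reactant as the data set optimised it on its own) was 28.8 kcal/mol too low. On the forming bond: the blind forecast of 1.75 Å for N8-C2 at the transition state was 0.26 Å too long. On the bond from nitrogen to the carbonyl carbon: the forecast of 2.00 Å for N8-C5 was 0.30 Å too long. On the position of the saddle point: the blind forecast that the transition state would be late does not hold: the transition state is central.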